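`N#C[S@:5]([S:1][CH3:8])=[O:6]>>[CH2:8]=[S:1].N#C[S:5][OH:6]`

`Brc1ccc([S@:5]([S:1][CH3:8])=[O:6])cc1>>[CH2:8]=[S:1].Brc1ccc([S:5][OH:6])cc1`

Each of the two reactions drawn here, read from left to right, is a syn elimination of a thiosulfinate over five centres, giving a thiocarbonyl compound and a sulfenic acid.

What stays the same in both reactions is the reacting core: a methyl group with carbon C8 and, among its hydrogens, H8, bonded through C8 to the sulfur S1, which is bonded to a second sulfur, S5, and S5 carries the oxygen O6. In both reactions the new bond H8-O6 forms, while H8-C8 and S1-S5 break. In the same step C8-S1 rises to a double bond and S5-O6 drops to a single bond. O6 stays attached to S5 from reactant to product. The one group that is changed stands on S5. In the cyano member it is a cyano group, bonded to S5 through its carbon. In the 4-bromophenyl member it is a benzene ring, bonded to S5 through one ring carbon and carrying bromine at the para position to that carbon. The group thus sits directly on a reacting atom, at one end of S1-S5, and none of its own bonds is among those that form or break. The products are the thiocarbonyl compound, with C8 doubly bonded to S1, the same for both members, and a sulfenic acid in which S5 keeps its group and O6 bears the former H8.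

The geometries come from the gas phase for both media; both members' barriers are counted from the reactant at its lowest located minimum; two barriers that lie 1.0 kcal/mol or less apart count as too close to call; every barrier below is an electronic energy at B3LYP-D3(BJ)/def2-SVP.

The barriers in the gas phase are 15.8 kcal/mol for the cyano member and 18.3 kcal/mol for the 4-bromophenyl member; the gap is 2.5 kcal/mol, and the lower barrier is the cyano member's.

For the cyano member the barrier in a conductor-like polarizable continuum model of toluene is 16.3 kcal/mol, for the 4-bromophenyl member it is 18.7 kcal/mol, a gap of 2.4 kcal/mol with the cyano member as the lower.

From the gas phase to the conductor-like model of toluene the cyano member's barrier moves by +0.5 kcal/mol and the 4-bromophenyl member's by +0.4 kcal/mol: the gap (the 4-bromophenyl member's barrier less the cyano member's) goes from +2.5 kcal/mol to +2.4 kcal/mol and so moves by 0.1 kcal/mol.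

Across 79 counted pairs of 61 reactions in this class, a single barrier moves by a median of 0.5 kcal/mol, the gap of a pair by a median of 0.2 kcal/mol, signs left aside; eight of ten gaps stay within 0.4 kcal/mol; of the 40 pairs whose gap is called in the gas phase, the order in the conductor-like model of toluene is the same in 36, the reverse in none and too close to call in 4; this pair is among those counted.

Turning to a further pair of the class, the gap in the conductor-like model of toluene is usually found within 0.4 kcal/mol of the gap in the gas phase; a single barrier is another matter: its median move, 0.5 kcal/mol, is at least twice the gap's, 0.2 kcal/mol; these numbers leave aside how near the continuum model comes to the truth.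

With 0.1 kcal/mol, the move of this pair's gap lies within the allowance of 0.4 kcal/mol; and the order stands: the lower barrier is the cyano member's in the gas phase and in the conductor-like model of toluene.

How often such an estimate holds was counted on some computed cases of the class; for further cases it may hold less often.

Oxidised sulfur needs a larger basis than def2-SVP. Outside that comparison, on the same geometries, the more reliable ωB97M-V/def2-TZVP gives gas-phase barriers of 28.7 kcal/mol for the cyano member and 29.9 kcal/mol for the 4-bromophenyl member.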